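`[CH:4]#[N+:8][NH-:1].c1ccc(CC[C:3]#[CH:2])cc1`

Five atoms make up the ring in which the bonds change: C4, N8 and N1 of one partner, C3 and C2 of the other. The labels stand in the reaction as drawn: `[CH:4]#[N+:8][NH-:1].c1ccc(CC[C:3]#[CH:2])cc1>>c1ccc(CC[c:3]2[nH:1][n:8][cH:4][cH:2]2)cc1`

As drawn, from left to right, this step is a 1,3-dipolar cycloaddition of a nitrile imine to an alkyne.

Two bonds form, C4-C2 and N1-C3, and they close the ring. C3 carries the two-carbon chain that ends in the phenyl ring, and N1 carries its hydrogen on both sides of the arrow. Both ends of the path are plain to read, and the saddle point between them lies at one place on the energy surface. Yet that one place can be quoted as several barriers. How high is the climb, and which number is meant by it?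

Unless something else is named, barriers are counted from the separated molecules and given in electronic energy, in the gas phase, at ωB97M-V/def2-TZVP//B3LYP-D3(BJ)/def2-SVP. On that footing, the step carries a 6.9 kcal/mol barrier at ωB97M-V/def2-TZVP//B3LYP-D3(BJ)/def2-SVP in the gas phase, in electronic energy, above the separated molecules.

What does the kind of energy do to this figure? Zero-point energy is the vibrational energy that a molecule keeps even in its lowest quantum state. With it included, the step carries an 8.3 kcal/mol barrier at ωB97M-V/def2-TZVP//B3LYP-D3(BJ)/def2-SVP in the gas phase, in electronic energy with zero-point energy, above the separated molecules. Enthalpy comes next, with a 7.6 kcal/mol barrier at ωB97M-V/def2-TZVP//B3LYP-D3(BJ)/def2-SVP in the gas phase, in enthalpy, above the separated molecules.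

And free energy? The harmonic treatment brings a 20.4 kcal/mol barrier at ωB97M-V/def2-TZVP//B3LYP-D3(BJ)/def2-SVP in the gas phase, in free energy (harmonic, 1 atm), above the separated molecules. The treatment of the low modes brings a 20.7 kcal/mol barrier at ωB97M-V/def2-TZVP//B3LYP-D3(BJ)/def2-SVP in the gas phase, in free energy (low modes after Grimme, 1 atm), above the separated molecules.

Which standard state is used? Going over to the other one, the calculation arrives at an 18.5 kcal/mol barrier at ωB97M-V/def2-TZVP//B3LYP-D3(BJ)/def2-SVP in the gas phase, in free energy (harmonic, 1 M), above the separated molecules. With the low modes treated, the same standard state brings an 18.8 kcal/mol barrier at ωB97M-V/def2-TZVP//B3LYP-D3(BJ)/def2-SVP in the gas phase, in free energy (low modes after Grimme, 1 M), above the separated molecules.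

From where is the climb counted? The two partners also form a complex, the minimum at the reactant end of the path. Counted from there, the step carries a 13.4 kcal/mol barrier at ωB97M-V/def2-TZVP//B3LYP-D3(BJ)/def2-SVP in the gas phase, in electronic energy, above the complex of the two partners. The same zero, with the low modes treated, gives a 15.2 kcal/mol barrier at ωB97M-V/def2-TZVP//B3LYP-D3(BJ)/def2-SVP in the gas phase, in free energy (low modes after Grimme, 1 atm), above the complex of the two partners.

How far apart do the two zeros lie? Counted from the complex of the two partners the barrier in electronic energy at B3LYP-D3(BJ)/def2-SVP in the gas phase is 8.3 kcal/mol higher than counted from the separated molecules. The depth of the complex is no sharp number here: in a double-zeta basis close partners borrow each other's basis functions, and that lowers both the complex and the transition state by a few kcal/mol against the separated molecules.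

Where does the step lead? The path shows a reaction energy of -106.3 kcal/mol at ωB97M-V/def2-TZVP//B3LYP-D3(BJ)/def2-SVP in the gas phase, in electronic energy, between the minima at the two ends of the path. It also shows a reaction energy of -103.8 kcal/mol at B3LYP-D3(BJ)/def2-SVP in the gas phase, in electronic energy, between the minima at the two ends of the path.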